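This case concerns one step between two partners, and the structures as drawn are the place to begin. In `C[N-:5][N+:9]#[C:3]C(F)(F)F` a methyl group sits on N5, which carries the formal negative charge; N9, next to it, carries the formal positive charge and bears no substituent of its own; and C3, joined to N9 by a triple bond, bears a trifluoromethyl group. In `C/[CH:7]=[CH:1]\OC(F)(F)F` the double bond links C7, which bears a methyl group and a hydrogen, to C1, which bears a trifluoromethoxy group and a hydrogen. The product as drawn is `C[N:5]1[N:9]=[C:3](C(F)(F)F)[C@H:7](C)[C@@H:1]1OC(F)(F)F`. Its ring holds five atoms.

Reading the two sides against each other, two bonds form, C3-C7 and N5-C1. C7-C1 drops to a single bond, and C3-N9 is drawn as a double bond in the product. In the ring, the trifluoromethyl group stands on C3, next to C7 with its methyl group, and the trifluoromethoxy group stands on C1, next to N5 with its methyl group. The step drawn here, read from left to right, is a 1,3-dipolar cycloaddition of a nitrile imine to an alkene.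

The height of the barrier and the place of the transition state on the path lie beyond the drawing and belong to the calculation. Throughout, the level is B3LYP-D3(BJ)/def2-SVP in the gas phase, the energies are given in electronic energy and a barrier is counted from the complex of the two partners, unless something else is named. For the bonds, by bond order is meant the Wiberg bond order in the IAO basis.

The two distances to read along the path are C3-C7 and N5-C1. In the calculation, 2% into the stretch of the path in which the bonds change, the electronic energy at B3LYP-D3(BJ)/def2-SVP in the gas phase stands at 5.1 kcal/mol above the complex of the two partners; C3-C7 is 2.61 Å long (bond order 0.07), N5-C1 is 2.73 Å long (0.05).

Where does the transition state lie? The transition state lies at 27% of the stretch of the path in which the bonds change. How far have the bond changes come there? Judged by how far the bond changes have come at the transition state, 22% on average (under 40% early, over 60% late), the transition state is early; the per cent of the stretch says where it lies on the way, which is another measure. How high does that saddle point stand? The calculation gives an 8.3 kcal/mol barrier in electronic energy above the complex of the two partners at B3LYP-D3(BJ)/def2-SVP in the gas phase. Beside it stands a 12.3 kcal/mol barrier in electronic energy above the complex of the two partners at ωB97M-V/def2-TZVP//B3LYP-D3(BJ)/def2-SVP in the gas phase. Along the path the bonds change in one stage.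

The same two pairs of atoms, C3 with C7 and N5 with C1, are the ones to read at the next point. 74% into the stretch of the path in which the bonds change, the electronic energy at B3LYP-D3(BJ)/def2-SVP in the gas phase stands at 25.4 kcal/mol below the complex of the two partners; C3-C7 is 1.66 Å long (bond order 0.91), N5-C1 is 1.96 Å long (0.70). At 74% of that stretch the path is not yet at its end: the energy there lies 41.8 kcal/mol above the minimum at the product end of the path. For the whole step, the calculation finds a -67.2 kcal/mol reaction energy in electronic energy between the minima at the two ends of the path at B3LYP-D3(BJ)/def2-SVP in the gas phase.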